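`COC(OC)[C@H:4]([CH:5]=[CH2:1])[N+:2](C)(C)[O-:7]>>COC(OC)/[CH:4]=[CH:5]/[CH2:1][O:7][N:2](C)C`

`C[N+:2](C)([C@@H:4](c1ccccc1F)[CH:5]=[CH2:1])[O-:7]>>C[N:2](C)[O:7][CH2:1]/[CH:5]=[CH:4]/c1ccccc1F`

As drawn, from left to right, either reaction is a [2,3]-Meisenheimer rearrangement of an allylic amine oxide.

The single change is the group on C4: the dimethoxymethyl member has a carbon bearing two methoxy groups and one hydrogen there, and the 2-fluorophenyl member has a benzene ring with fluorine on the ring carbon adjacent to the point of attachment. The rest of the drawing is common to both. Each reactant is a tertiary amine oxide. N2 has a formal positive charge and bears two methyl groups, O7 with a formal negative charge, and C4. C4 also holds one hydrogen and a vinyl unit, in which C5 is double-bonded to the terminal methylene carbon C1. In both reactions, C1-O7 forms and C4-N2 breaks. C1-C5 drops to a single bond, and C5-C4 rises to a double bond. The nitrogen-oxygen bond stays, now between two uncharged atoms. The varied group therefore sits directly on an atom that loses a bond, and it ends up on one carbon of the new alkene. Each product is a neutral hydroxylamine derivative: O7 links the dimethylamino nitrogen to C1, and the alkene is drawn trans.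

Electronic energy and the gas phase apply to every barrier here; the zero of both barriers is the reactant at its lowest located minimum; at 1.0 kcal/mol or less a gap counts as too close to call; both levels use one set of geometries, optimised at B3LYP-D3(BJ)/def2-SVP.

The dimethoxymethyl member comes to a barrier of 9.5 kcal/mol at B3LYP/def2-SVP, the 2-fluorophenyl member to one of 6.3 kcal/mol; the 2-fluorophenyl member's is the lower by 3.2 kcal/mol.

The barriers at B3LYP-D3(BJ)/def2-SVP are 8.9 kcal/mol for the dimethoxymethyl member and 6.3 kcal/mol for the 2-fluorophenyl member: the two lie 2.6 kcal/mol apart, and the 2-fluorophenyl member has the lower barrier.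

With the change of level the dimethoxymethyl member's barrier moves by -0.6 kcal/mol and the 2-fluorophenyl member's by 0.0 kcal/mol: the gap (the 2-fluorophenyl member's barrier less the dimethoxymethyl member's) goes from -3.2 kcal/mol to -2.6 kcal/mol and so moves by 0.6 kcal/mol.

With 68 pairs of 48 reactions of this class counted, 0.7 kcal/mol is the median size of a barrier's move and 0.4 kcal/mol that of a gap's; eight of ten gaps move by 0.6 kcal/mol or less; among the 39 pairs with a called gap at B3LYP/def2-SVP the order is the same at B3LYP-D3(BJ)/def2-SVP for 33, the other way round for none and too close to call for 6; the count takes in this pair too.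

For a further pair of this class, the gap at B3LYP-D3(BJ)/def2-SVP is estimated as the gap at B3LYP/def2-SVP, plus or minus 0.6 kcal/mol in eight cases of ten; a barrier by itself moves by 0.7 kcal/mol in the median, more than a gap (0.4 kcal/mol) but less than twice as far; how true either level is lies outside these numbers.

Here the gap moves by 0.6 kcal/mol, which is within the allowance of 0.6 kcal/mol; and the order stands: the lower barrier is the 2-fluorophenyl member's at B3LYP/def2-SVP and at B3LYP-D3(BJ)/def2-SVP.

How often such an estimate holds was counted on some computed cases of the class; for further cases it may hold less often.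

B3LYP-D3(BJ)/def2-SVP puts the barriers too low: on the same geometries ωB97M-V/def2-TZVP gives 15.7 kcal/mol for the 2-fluorophenyl member and 19.9 kcal/mol for the dimethoxymethyl member.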